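Let us begin with what the forecaster could see: the structures, the bonds that change, the level, the medium and what was asked. It could see no number of the calculation, so we stand where it stood, in front of the drawing alone.

We put the step on the board: `CCC[C-:7]=[N+:9]=[C:2](C)O>>CCC[C:7]1=[N:9][C:2]1(C)O`. Reading it off, C7 carries a propyl group and a formal negative charge, N9 carries a formal positive charge, and C2 carries a methyl group and a hydroxyl group. C7 and C2 are both bonded to N9, so joining them closes a three-membered ring. C2-C7 forms and C2-N9 drops to a single bond.

From these structures the forecaster pictured the ring closure of a dipole whose two ends are held together through N9. It expected the motion to be mostly a closing of the angle at N9, along with pyramidalization at C2. The forecaster reasoned that the hydroxyl group would stabilise the open form and leave C2 less eager to accept the new bond. That effect should raise the barrier. The forecaster argued that relief of the charge separation would work against this effect. The forecaster concluded that these two influences would leave the barrier at a figure we will come to. The forecaster expected the new bond at the transition state to remain clearly longer than the final ring bond. The forecaster judged that the transition state would lie between the two ends in character, and that its position would be central.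

Now to the calculation, and to the new bond. The product has C2-C7 measuring 1.45 Å at the product end of the path. The optimised transition state has C2-C7 measuring 2.08 Å at the transition state; the forecast of 2.02 Å for C2-C7 is 0.06 Å shorter than the calculated value and counts as a hit.

Next we need bond orders and charges. Bond orders are Wiberg bond orders in the IAO basis and charges are IAO charges, at B3LYP-D3(BJ)/def2-SVP. At the transition state we find C2-C7 with a bond order of 0.39 at the transition state and C2-N9 with a bond order of 1.20. C2-C7 has covered 24% of the way to its product bond order, and along the path the bonds change in one stage. The blind forecast that the transition state would be central does not hold: this is an early transition state.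

Then we look at the charges. The path opens with a charge of -0.11 e on C7 at the reactant end of the path and comes to a charge of -0.10 e on C7 at the transition state. Beside these stand a charge of 0.27 e on C2 at the reactant end of the path and a charge of 0.45 e on C2 at the transition state.

Now the energy. Barriers are counted from the minimum at the reactant end of the path; unless something else is named they are given in electronic energy, in the gas phase, at ωB97M-V/def2-TZVP//B3LYP-D3(BJ)/def2-SVP. Closing the ring comes with a reaction energy of -16.5 kcal/mol in electronic energy between the minima at the two ends of the path at ωB97M-V/def2-TZVP//B3LYP-D3(BJ)/def2-SVP in the gas phase.

How high is the climb to the transition state? Keeping the structures of the saddle point and of the minima on both sides as B3LYP-D3(BJ)/def2-SVP gave them, the barrier in electronic energy above the minimum at the reactant end of the path in the gas phase is 43.0 kcal/mol at B3LYP-D3(BJ)/def2-SVP, 40.3 kcal/mol at M06-2X/def2-TZVP and 38.2 kcal/mol at ωB97M-V/def2-TZVP. The blind forecast of 15.0 kcal/mol for the barrier in electronic energy above the minimum at the reactant end of the path at ωB97M-V/def2-TZVP//B3LYP-D3(BJ)/def2-SVP in the gas phase lies 23.2 kcal/mol under the calculated value.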